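`Cl[C:3]#[N+:4][O-:7].CS[CH:1]=[CH2:9]`

Chlorine sits on C3 of `Cl[C:3]#[N+:4][O-:7]`. C3 is triple-bonded to N4, which bears a formal plus charge and is joined to O7, which bears a formal minus charge. In `CS[CH:1]=[CH2:9]` a sulfur atom with a methyl group sits on C1, which also has one hydrogen. C1 is double-bonded to C9, a methylene end with two hydrogens. The right-hand side of the reaction is `CS[C@H:1]1[O:7][N:4]=[C:3](Cl)[CH2:9]1`.

The step drawn here, read from left to right, is a 1,3-dipolar cycloaddition of a nitrile oxide to an alkene.

Which atoms of the two molecules meet? The carbon end of the nitrile oxide, C3, meets the methylene end of the alkene, C9, and C3-C9 forms. The oxygen end, O7, meets the sulfur-bearing carbon, C1, and O7-C1 forms. Chlorine stays on C3 and sulfur stays on C1: the bonds to them are absent from those that change.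

What becomes of the bonds already present? C3-N4 drops to a double bond. C9-C1 drops to a single bond. O7-N4 is drawn single on both sides of the reaction. The formal charges on N4 and O7 are gone from the drawn product.

What do the reacting atoms form at the saddle point? C1, C9, C3, N4 and O7 form a ring of five atoms there.

What is new in the product? A five-membered ring closes through C3-C9 and O7-C1. C1 now bears O7, C9, the sulfur group and one hydrogen, and is drawn as a stereocentre of one configuration. C3 bears chlorine, and C9 is now a ring methylene.

Barriers from the complex of the two partners, in electronic energy, in the gas phase, on geometries optimised at B3LYP-D3(BJ)/def2-SVP. Counted from the separated molecules this step's barrier at M06-2X/def2-TZVP is 8.5 kcal/mol: the two first bind to a complex 5.0 kcal/mol below them, and it is from that complex that the climb to the saddle point starts; so the barriers here count from it.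

This step's barrier reads 13.5 kcal/mol at M06-2X/def2-TZVP and 11.7 kcal/mol at ωB97M-V/def2-TZVP, a move by -1.8 kcal/mol. The class's own record, 1,474 steps computed alike: a median move of -2.7 kcal/mol, eight of ten from -3.3 kcal/mol to -1.8 kcal/mol: this step lies at the upper edge of that span. For a next step of this class computed alike: add the class's median to the barrier at M06-2X/def2-TZVP and allow for 0.9 kcal/mol: in eight of ten or more of these steps the sum lay that near the barrier at ωB97M-V/def2-TZVP. For this step too the sum came within the allowance: 10.8 kcal/mol, 0.9 kcal/mol from its barrier at ωB97M-V/def2-TZVP; with nothing added the two barriers lie 1.8 kcal/mol apart; this step is one of the 1,474 steps counted.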